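What could the forecaster see, and what could it not? It had the structures, the labels on the reacting atoms, the list of bonds that change, the level and the medium. It had no length, no charge and no energy from the calculation. The step as drawn is `C[C:5](=[CH2:1])[C:9](F)=[CH2:7].CC(C)OC[CH:3]=[O:2]>>CC(C)OC[C@@H:3]1[CH2:7][C:9](F)=[C:5](C)[CH2:1][O:2]1`.

As drawn, from left to right, this step is a hetero-Diels-Alder reaction of a diene with a heterodienophile.

Partner A is `[CH2:1]=[C:5](C)[C:9](=[CH2:7])F`, which bears C1, C5, C7 and C9, and partner B is `CC(C)OC[CH:3]=[O:2]`, which bears O2 and C3.

What can anyone read off these drawings? In partner A, C1 and C7 are the two methylene ends of the diene. C5 is bonded to C1 and carries a methyl group, and C9 is bonded to C7 and carries the fluorine. In partner B, the aldehyde carbon C3 is doubly bonded to O2 and bears a methylene group that leads through an oxygen to an isopropyl group. Two bonds form, C7-C3 and C1-O2, and they close a six-membered ring. In that ring C9-C5 rises to a double bond, and C5-C1, C7-C9 and C3-O2 drop to single bonds.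

What has to be settled from there is the shape of the saddle point and the height of the climb to it. The forecaster reasoned that the polarised carbonyl would offer an electrophilic carbon end. It expected that end to engage a nucleophilic diene terminus. The forecaster reasoned that the fluorine on C9 would raise the electron density at C7, while the methyl group on C5 would donate only weakly toward C1. It expected a short C7-C3 distance and a long C1-O2 distance at the transition state. The forecaster judged that one bond would be substantially formed and the other barely begun. It concluded that the net change in bond order would still make the transition state central. For the climb, the forecaster reasoned that an unactivated aldehyde meeting an unactivated diene would be sluggish. It thought the fluorine would be only a modest activator. The alkoxy group should help slightly, the forecaster reasoned. From all this it guessed a figure for the barrier.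

Now the distances, with the carbon-carbon bond as the opening question. The computed path has C7-C3 at 1.53 Å at the product end of the path and C7-C3 at 1.98 Å at the transition state. The forecast of 2.02 Å for C7-C3 turned out 0.04 Å too long, which counts as a hit.

And the bond from the oxygen to the methylene end? The same path has C1-O2 at 1.41 Å at the product end of the path and C1-O2 at 2.12 Å at the transition state. The forecast of 2.50 Å for C1-O2 turned out 0.38 Å too long.

Distances alone leave open how much bonding each contact carries. For that question, bond orders are Wiberg bond orders in the IAO basis and charges are IAO charges, at B3LYP-D3(BJ)/def2-SVP. Among the forming bonds, the bond order of C7-C3 at the transition state, 0.50, is larger than that of C1-O2, 0.31. What of the bonds already present? The diene framework shows a C9-C5 bond order of 1.32 at the transition state, a C7-C9 bond order of 1.37 and a C5-C1 bond order of 1.50. The carbonyl shows a C3-O2 bond order of 1.43. How far have the new bonds come on their own scale? C7-C3 has made 51% of its change in bond order, and C1-O2 has made 31% of its change in bond order. On average the two forming bonds stand at 41% of their change in bond order. The blind forecast that the transition state would be central holds: the saddle point is central.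

Where does the charge sit on the four atoms of the new bonds? For the carbonyl carbon, the calculation has a charge of 0.26 e on C3 at the reactant end of the path and a charge of 0.15 e on C3 at the transition state. Its oxygen partner has a charge of -0.38 e on O2 at the reactant end of the path and a charge of -0.48 e on O2 at the transition state. On the diene ends, the values are a charge of -0.37 e on C7 at the reactant end of the path and a charge of -0.33 e on C7 at the transition state. The other end has a charge of -0.29 e on C1 at the reactant end of the path and a charge of -0.14 e on C1 at the transition state.

Which way do the frontier orbitals pair up? Partner A has the HOMO of partner A at -6.6 eV at B3LYP-D3(BJ)/def2-SVP and the LUMO of partner A at -0.9 eV at B3LYP-D3(BJ)/def2-SVP. Partner B has the HOMO of partner B at -6.8 eV at B3LYP-D3(BJ)/def2-SVP and the LUMO of partner B at -0.9 eV at B3LYP-D3(BJ)/def2-SVP. Across the pair, the gap from the HOMO of partner A to the LUMO of partner B at B3LYP-D3(BJ)/def2-SVP, 5.7 eV, and the gap from the HOMO of partner B to the LUMO of partner A at B3LYP-D3(BJ)/def2-SVP, 5.9 eV, are about the same.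

Is there an intermediate to reckon with? The path has a single stage.

That leaves the energies. Energies are given in electronic energy at ωB97M-V/def2-TZVP//B3LYP-D3(BJ)/def2-SVP in the gas phase and a barrier is counted from the separated molecules, unless something else is named. The overall balance of the step is a reaction energy of -29.7 kcal/mol at ωB97M-V/def2-TZVP//B3LYP-D3(BJ)/def2-SVP in the gas phase, in electronic energy, between the separate, relaxed molecules of the two sides.

What does a surrounding continuum do to the climb? At B3LYP-D3(BJ)/def2-SVP, in electronic energy, a conductor-like polarizable continuum model of toluene in place of the gas phase raises the barrier, counted from the separated molecules, by 1.2 kcal/mol. At B3LYP-D3(BJ)/def2-SVP, in electronic energy, a conductor-like polarizable continuum model of acetonitrile in place of the gas phase raises the barrier, counted from the separated molecules, by 2.3 kcal/mol.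

How high, then, is the barrier itself, and how much does it depend on the method? On the geometries optimised at B3LYP-D3(BJ)/def2-SVP, the saddle point's and those of the minima on both sides, the barrier in electronic energy above the separated molecules in the gas phase comes to 16.7 kcal/mol at B3LYP-D3(BJ)/def2-SVP, 14.8 kcal/mol at PBE0-D3(BJ)/def2-SVP, 22.2 kcal/mol at ωB97X-D/6-311+G(d,p), 19.8 kcal/mol at ωB97X-D/def2-SVP and 23.1 kcal/mol at ωB97M-V/def2-TZVP. The blind forecast of 24.0 kcal/mol for the barrier in electronic energy above the separated molecules at ωB97M-V/def2-TZVP//B3LYP-D3(BJ)/def2-SVP in the gas phase turned out 0.9 kcal/mol too high, which counts as a hit.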